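Bonds to make and break come straight off the drawing `C[C:4](=[S:3])[O:7][c:1]1cccc(C2CCC2)c1>>C[C:4]([S:3][c:1]1cccc(C2CCC2)c1)=[O:7]`: C1-S3 has to be made and C1-O7 has to be broken. The step drawn here, read from left to right, is a 1,3 shift of an aryl group from oxygen to sulfur in O-aryl thiono compounds. On the left stands an aryl thionoester of acetic acid. Its central carbon, C4, carries a methyl group, a double bond to S3 and a single bond to O7, and O7 links C4 to the ring carbon C1. S3 has C4 as its only partner. On the right stands an aryl thioester of acetic acid, in which S3 is the link between C4 and C1, and O7 has C4 as its only partner. O7-C4 rises to a double bond, and C4-S3 drops to a single bond, which makes C4 the carbonyl carbon of the thioester. C1 is a benzene ring carbon with no hydrogen of its own, and both ring carbons next to it carry hydrogen. The benzene ring has one further substituent, a cyclobutyl group, which is a saturated ring of four carbons. That group stands meta to C1. All energies are electronic energies in the gas phase; reaction energies are differences between the reactant and the product, each at its lowest located minimum; the two levels differ in how the energy is computed, not in the structures: the geometries are those of B3LYP-D3(BJ)/def2-SVP. This step's reaction energy reads -11.0 kcal/mol at M06-2X/def2-TZVP and -12.1 kcal/mol at ωB97M-V/def2-TZVP, a shift of -1.1 kcal/mol. Within the class, over 253 counted steps, the median shift is -1.2 kcal/mol and eight of ten fall between -1.5 kcal/mol and -1.1 kcal/mol; among those counted, this step lies at the upper end of that span. For a further step of this class, the reaction energy at ωB97M-V/def2-TZVP is estimated as the one at M06-2X/def2-TZVP less 1.2 kcal/mol, with a margin of 0.3 kcal/mol, as far as that span reaches from the median; the margin tells how well the one level can stand in for the other in this class, not how accurate either is. This step by the rule: -11.0 kcal/mol less 1.2 kcal/mol comes to -12.2 kcal/mol, against -12.1 kcal/mol at ωB97M-V/def2-TZVP, a gap of 0.1 kcal/mol, inside the margin; taken over unchanged, the value at M06-2X/def2-TZVP would lie 1.1 kcal/mol from the one at ωB97M-V/def2-TZVP.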